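What barrier does the silicon in `CC[C:2](=[O:5])/[CH:4]=[C:9](/C)[O:1][SiH:6](C)C` face when it moves from one oxygen to the other, and what does the transition state look like?

The forecaster's first thought on seeing the structures was that the silicon would walk from one oxygen to the other across the conjugated carbon chain. It expected the enol double bond and the carbonyl double bond to swap places.

Let us read the drawn structures patiently. In the reactant, Si6 sits on O1, O1 is bonded to C9, C9 is double-bonded to C4, C4 is joined to C2, and O5 is the carbonyl oxygen on C2. The product `CC/[C:2](=[CH:4]/[C:9](C)=[O:1])[O:5][SiH:6](C)C` has Si6 on O5 and a carbonyl at C9-O1. So O5-Si6 forms and O1-Si6 breaks. C2-C4 rises to a double bond and C9-O1 rises to a double bond, while O5-C2 drops to a single bond and C4-C9 drops to a single bond.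

The forecaster pictured silicon between the two oxygens at the transition state, partially bonded to both. It reasoned that silicon would tolerate five-coordination well, but mistakenly placed the two oxygens in apical positions and the two methyl groups and the hydrogen in the equatorial plane; the short chain that links the oxygens holds them cis on silicon, so they cannot both be apical. The forecaster argued that this expansion of coordination would spare the silicon from becoming a bare cation. It also reasoned that the carbon skeleton would keep its conjugation throughout and that the forming and breaking bonds would be of the same type. It concluded that these features should keep the barrier down.

For the shape of the transition state, compare the two ends of the chain. C2 bears an ethyl group and C9 a methyl group. The forecaster judged this difference negligible. It reasoned that the transition state should be nearly symmetric and central along the path. The forecaster expected both silicon-oxygen distances to be stretched by a comparable amount from a normal single bond. The forecaster thought the oxygen on the ethyl-bearing carbon might be a marginally better donor. It expected the breaking bond to be slightly longer than the forming one as a result.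

Now the calculation. Barriers are counted from the reactant at its lowest located minimum; unless something else is named they are given in free energy (low modes after Grimme, 1 M), in the gas phase, at ωB97X-D/def2-TZVP//B3LYP-D3(BJ)/def2-SVP. Start with the balance of the step, where the computed figure is a reaction energy in free energy (low modes after Grimme, 1 M) between the separate, relaxed molecules of the two sides at ωB97X-D/def2-TZVP//B3LYP-D3(BJ)/def2-SVP in the gas phase that comes to 0.2 kcal/mol. The height of the climb comes out as a barrier in free energy (low modes after Grimme, 1 M) above the reactant at its lowest located minimum at ωB97X-D/def2-TZVP//B3LYP-D3(BJ)/def2-SVP in the gas phase that comes to 9.4 kcal/mol. The blind forecast of 19.0 kcal/mol for the barrier in free energy (low modes after Grimme, 1 M) above the reactant at its lowest located minimum at ωB97X-D/def2-TZVP//B3LYP-D3(BJ)/def2-SVP in the gas phase was 9.6 kcal/mol too high.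

Next come the silicon-oxygen distances. The bond that breaks starts as O1-Si6 at 1.72 Å at the reactant end of the path. Then comes O1-Si6 at 1.91 Å at the transition state. The forecast of 1.98 Å for O1-Si6 was 0.07 Å too long, which counts as a hit. The bond that forms has its end point in O5-Si6 at 1.71 Å at the product end of the path. On the way stands O5-Si6 at 1.93 Å at the transition state. The forecast of 1.96 Å for O5-Si6 was 0.03 Å too long, which counts as a hit.

Two terms for the rest of the answer: by bond order is meant the Wiberg bond order in the IAO basis, by charge the IAO charge, at B3LYP-D3(BJ)/def2-SVP. On the oxygen that gives up the silicon, the calculation has -0.54 e on O1 at the reactant end of the path and then -0.47 e on O1 at the transition state. The oxygen that receives it has -0.45 e on O5 at the reactant end of the path and then -0.47 e on O5 at the transition state. The silicon itself goes from 1.16 e on Si6 at the reactant end of the path to 1.13 e on Si6 at the transition state.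

Around the silicon, the optimised structure has a bond order of 0.46 for O5-Si6 and a bond order of 0.46 for O1-Si6. Along the carbon chain stand a bond order of 1.34 for C2-C4 and a bond order of 1.36 for C4-C9. Toward the oxygens stand a bond order of 1.39 for C9-O1 and a bond order of 1.41 for O5-C2. O5-Si6 has made 61% of its change in bond order, and O1-Si6 has made 37% of its change in bond order. The two forming and breaking bonds have made 49% of their change in bond order on average, and the calculation assigns a synchronicity of 0.75 at the transition state. On where the saddle point lies along the path, the blind forecast that the transition state would be central holds: the transition state is central.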